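Notes to self on the ring closure `C[c:2]1[cH:7][c:9](C)[nH][c:8]1N>>C[C:2]1=[CH:7][C:9]2(C)N[C:8]12N`. Start with what sits where in the reactant `C[c:2]1[cH:7][c:9](C)[nH][c:8]1N`. It is a five-membered ring with one ring nitrogen that carries a hydrogen. C8 and C9 are the two ring carbons next to that nitrogen. C8 bears the amino group, C9 bears a methyl group. C2, the ring neighbour of C8, bears the other methyl group, and C7 carries only a hydrogen and links C2 to C9.

Now the product `C[C:2]1=[CH:7][C:9]2(C)N[C:8]12N`. The one new bond is C8-C9, which forms across the ring. That makes a three-membered ring out of C8, C9 and the nitrogen, joined along the new bond to a four-membered ring out of C8, C2, C7 and C9. In the drawing, the only double bond left is C2-C7. No atom is gained or given up, so this is an isomerisation.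

What one would expect from the structures alone, as a forecaster put it without seeing any number. The forecaster reasoned that the reactant must give up all of its cyclic delocalisation. It reasoned further that the product pays for two small rings at once. The forecaster thought the amino group would make the delocalisation slightly costlier to break, and that it would give little back in the product. From this the forecaster expected a very large barrier. The forecaster judged that the product would lie well above the reactant, so the transition state should look like the product and come late. The forecaster pictured bond formation and loss of delocalisation as one continuous motion over one saddle, so the path should run in one stage.

Conventions before any number: barriers are counted from the minimum at the reactant end of the path; unless something else is named they are given in electronic energy, in the gas phase, at B3LYP-D3(BJ)/def2-SVP. Also, the bond orders are of Wiberg's kind, in the IAO basis.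

Now along the path, from the reactant end. The thing to watch is the gap between the two carbons flanking the nitrogen. The calculation gives that at 25% of the stretch of the path in which the bonds change the electronic energy at B3LYP-D3(BJ)/def2-SVP in the gas phase is 96.9 kcal/mol above the minimum at the reactant end of the path, with C8-C9 at 1.96 Å (bond order 0.33).

Where does the top lie? According to the calculation, the transition state comes at 33% of the stretch of the path in which the bonds change. On the position: the blind forecast that the transition state would be late does not hold: judged by how far the bond changes have come, the transition state is early.

How high is the top? The calculation gives a barrier of 97.0 kcal/mol in electronic energy above the minimum at the reactant end of the path at B3LYP-D3(BJ)/def2-SVP in the gas phase. Single points on the same geometries give a barrier of 96.0 kcal/mol in electronic energy above the minimum at the reactant end of the path at ωB97M-V/def2-TZVP//B3LYP-D3(BJ)/def2-SVP in the gas phase. On the height: the blind forecast of 68.0 kcal/mol for the barrier in electronic energy above the minimum at the reactant end of the path at B3LYP-D3(BJ)/def2-SVP in the gas phase came out 29.0 kcal/mol too low.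

Next thing to look at is the new bond on the product side of the top. As a marker for its progress, the calculation finds that C8-C9 reaches half of its change at 46% of the stretch of the path in which the bonds change.

Then look near the end of the stretch, where the three-membered ring is about to be complete. There the calculation finds that at 94% of the stretch of the path in which the bonds change the electronic energy at B3LYP-D3(BJ)/def2-SVP in the gas phase is 84.2 kcal/mol above the minimum at the reactant end of the path, with C8-C9 at 1.53 Å (bond order 0.85).

On the shape of the path: the blind forecast that the path would run in one stage holds: the path runs in one stage.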